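Let us start with what stands on the board. The reactant is `[H]/N=C/OC=C(C)C`, with labels `[H]/N=[CH:7]/[O:1][CH:5]=[C:3](C)C`. O1 sits in the middle, joined on one side to C7 and on the other to C5. C7 carries a hydrogen and a double bond to a nitrogen that bears a hydrogen of its own. C5 carries one hydrogen and is doubly bonded to C3, and C3 carries two methyl groups. The product is `[H]/N=[CH:7]/[C:3](C)(C)[CH:5]=[O:1]`. There C7 is attached to C3, which now has four carbon neighbours, and C5 is an aldehyde carbon.

We read the changes off the two drawings. C3-C7 forms. C7-O1 breaks. C5-O1 rises to a double bond, and C3-C5 drops to a single bond. The reacting atoms C7, O1, C5 and C3 make a ring of four atoms at the transition state, so the group on C7 moves across a three-atom unit from one end to the other.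

What would one expect with the drawings alone? The forecaster reasoned that a four-centre shift has no easy pericyclic route and that the transition state should therefore be strongly polarised. It pictured C7 as an acyl-like electrophilic carbon and C3 as the nucleophilic end of the double bond. The forecaster expected the bond to oxygen to loosen, the oxygen to take on enolate character, and C3 then to close onto C7. It thought that all this would happen in a single passage. The forecaster judged that the reaction should be exothermic, so that the transition state should not come late, and it would put it in the middle. For the height, the forecaster argued that the methyl groups would make the closing costly, that the imine nitrogen could ease matters at C7, and that the barrier should still be a demanding one.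

Now we walk the path. Two conventions before any number. For the energies, unless something else is named, an energy here is an electronic energy at B3LYP-D3(BJ)/def2-SVP in the gas phase, and a barrier is counted from the minimum at the reactant end of the path. For the bonds, by bond order is meant the Wiberg bond order in the IAO basis, by charge the IAO charge.

We stop on the way up and look at the two bonds to C7: 26% into the stretch of the path in which the bonds change, the electronic energy at B3LYP-D3(BJ)/def2-SVP in the gas phase stands at 56.7 kcal/mol above the minimum at the reactant end of the path; C3-C7 is 2.43 Å long (bond order 0.06), C7-O1 is 1.63 Å long (0.70).

Next we want the top of the hill. The path passes over a barrier of 68.6 kcal/mol in electronic energy above the minimum at the reactant end of the path at B3LYP-D3(BJ)/def2-SVP in the gas phase. A single-point check on the same geometry returns a barrier of 69.4 kcal/mol in electronic energy above the minimum at the reactant end of the path at ωB97M-V/def2-TZVP//B3LYP-D3(BJ)/def2-SVP in the gas phase. On the height: the blind forecast of 37.0 kcal/mol for the barrier in electronic energy above the minimum at the reactant end of the path at B3LYP-D3(BJ)/def2-SVP in the gas phase was 31.6 kcal/mol too low.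

Where does that top lie along the stretch? The transition state lies at 41% of the stretch of the path in which the bonds change. The blind forecast that the transition state would be central holds: judged by how far the bond changes have come, the transition state is central.

We move past the summit and look at the same two distances from C7, one to O1 and one to C3: 50% into the stretch of the path in which the bonds change, the electronic energy at B3LYP-D3(BJ)/def2-SVP in the gas phase stands at 66.5 kcal/mol above the minimum at the reactant end of the path; C3-C7 is 2.26 Å long (bond order 0.25), C7-O1 is 2.01 Å long (0.18).

Which of the two bonds to C7 is the one that moves ahead? As for the sequence, the blind forecast that C7-O1 would change before C3-C7 along the path holds: along the path C3-C7 lags behind C7-O1.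

The remaining question is how many stages the path has. The forecast that the path would run in one stage holds: along the path the bonds change in one stage.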